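I start with what sits on the reacting atoms: `C[C:3]#[CH:8].CCC[S:9][OH:5]>>CCC[S@:9]([C:3](C)=[CH2:8])=[O:5]`. In the alkyne `[CH:8]#[C:3]C`, C3 carries a methyl group and C8 carries a hydrogen. In the partner `CCC[S:9][OH:5]`, S9 carries a propyl chain and O5, and O5 carries H5.

Reading across the arrow, two bonds form, C3-S9 and C8-H5, and O5-H5 breaks. The oxygen stays on sulfur, and O5-S9 rises from a single to a double bond as drawn. The alkyne's triple bond is drawn as a double bond in the product, with C3 holding the methyl group and sulfur, and C8 ending as a methylene end. As drawn, from left to right, this step is a syn addition of a sulfenic acid to an alkyne over five centres, giving the vinyl sulfoxide.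

The saddle point and the minima on both sides were optimised at B3LYP-D3(BJ)/def2-SVP in the gas phase, and every other level here is a single point on those structures. As a chemist planning around a barrier, I have three plain questions. How high is the barrier on these structures? What does each other level give for it? What does each level give for the reaction energy?

For the numbers, unless something else is named, barriers are counted from the separated molecules and given in electronic energy, in the gas phase, at B3LYP-D3(BJ)/def2-SVP. The starting point for comparison is an 8.4 kcal/mol barrier above the separated molecules, in electronic energy at B3LYP-D3(BJ)/def2-SVP in the gas phase. The first single point brings a 13.2 kcal/mol barrier above the separated molecules, in electronic energy at B3LYP/6-31G(d)//B3LYP-D3(BJ)/def2-SVP in the gas phase. Next stands a 16.8 kcal/mol barrier above the separated molecules, in electronic energy at M06-2X/6-311+G(d,p)//B3LYP-D3(BJ)/def2-SVP in the gas phase. One functional then appears with two basis sets. Its first entry is a 16.6 kcal/mol barrier above the separated molecules, in electronic energy at ωB97X-D/6-311+G(d,p)//B3LYP-D3(BJ)/def2-SVP in the gas phase. Its second entry is a 13.7 kcal/mol barrier above the separated molecules, in electronic energy at ωB97X-D/def2-TZVP//B3LYP-D3(BJ)/def2-SVP in the gas phase. The final single point comes to a 14.0 kcal/mol barrier above the separated molecules, in electronic energy at ωB97M-V/def2-TZVP//B3LYP-D3(BJ)/def2-SVP in the gas phase.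

Now the reaction energies, taken in the same order. The calculation starts from a reaction energy of -25.4 kcal/mol between the separate, relaxed molecules of the two sides, in electronic energy at B3LYP-D3(BJ)/def2-SVP in the gas phase. The first single point brings a reaction energy of -24.4 kcal/mol between the separate, relaxed molecules of the two sides, in electronic energy at B3LYP/6-31G(d)//B3LYP-D3(BJ)/def2-SVP in the gas phase. Next stands a reaction energy of -19.6 kcal/mol between the separate, relaxed molecules of the two sides, in electronic energy at M06-2X/6-311+G(d,p)//B3LYP-D3(BJ)/def2-SVP in the gas phase. The pair with one functional opens with a reaction energy of -22.8 kcal/mol between the separate, relaxed molecules of the two sides, in electronic energy at ωB97X-D/6-311+G(d,p)//B3LYP-D3(BJ)/def2-SVP in the gas phase. That pair closes with a reaction energy of -31.3 kcal/mol between the separate, relaxed molecules of the two sides, in electronic energy at ωB97X-D/def2-TZVP//B3LYP-D3(BJ)/def2-SVP in the gas phase. The final entry is a reaction energy of -29.9 kcal/mol between the separate, relaxed molecules of the two sides, in electronic energy at ωB97M-V/def2-TZVP//B3LYP-D3(BJ)/def2-SVP in the gas phase.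

How far does each barrier stand from the one on which the structures were found? Beginning with the first single point, set against B3LYP-D3(BJ)/def2-SVP, B3LYP/6-31G(d)//B3LYP-D3(BJ)/def2-SVP raises the barrier, counted from the separated molecules, by 4.8 kcal/mol; both barriers are in electronic energy in the gas phase. For the next entry, set against B3LYP-D3(BJ)/def2-SVP, M06-2X/6-311+G(d,p)//B3LYP-D3(BJ)/def2-SVP raises the barrier, counted from the separated molecules, by 8.4 kcal/mol; both barriers are in electronic energy in the gas phase. Turning to the pair, set against B3LYP-D3(BJ)/def2-SVP, ωB97X-D/6-311+G(d,p)//B3LYP-D3(BJ)/def2-SVP raises the barrier, counted from the separated molecules, by 8.2 kcal/mol; both barriers are in electronic energy in the gas phase. For its second member, set against B3LYP-D3(BJ)/def2-SVP, ωB97X-D/def2-TZVP//B3LYP-D3(BJ)/def2-SVP raises the barrier, counted from the separated molecules, by 5.3 kcal/mol; both barriers are in electronic energy in the gas phase. And for the final entry, set against B3LYP-D3(BJ)/def2-SVP, ωB97M-V/def2-TZVP//B3LYP-D3(BJ)/def2-SVP raises the barrier, counted from the separated molecules, by 5.6 kcal/mol; both barriers are in electronic energy in the gas phase.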